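I start with what both paths share. The azide is `Clc1ccc([N:2]=[N+:1]=[N-:7])cc1` and the alkene is `C[C:8](C)=[CH2:4]`. In the azide, N2 carries the chlorophenyl ring, N1 is the central nitrogen with the formal positive charge, and N7 is the terminal nitrogen with the formal negative charge. In the alkene, C8 carries two methyl groups and C4 is the methylene end. In either path the two ends of the azide each bond to one alkene carbon. Two new bonds form. The product ring has five members on either route, and the reacting atoms at the transition state form a ring of five atoms too.

Now the fork. The alkene can add in two orientations. In the substituted carbon at substituted nitrogen path, N2-C8 forms and N7-C4 forms, giving `C[C:8]1(C)[CH2:4][N:7]=[N:1][N:2]1c1ccc(Cl)cc1`. Here the dimethyl carbon is bonded to the nitrogen that bears the aryl group. In the substituted carbon at terminal nitrogen path, N2-C4 forms and N7-C8 forms, giving `CC1(C)CN(c2ccc(Cl)cc2)N=N1`. Here the methylene carbon is bonded to the aryl nitrogen. In both, the alkene double bond drops to a single bond, and so does the azide's N1-N2 double bond.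

My questions are these. How long are the new bonds at each saddle point? How are the charges spread over the reacting atoms? How high is each barrier from the common zero?

I take the substituted carbon at substituted nitrogen path and look at its geometry. In the optimised saddle point, N2-C8 at the transition state of the substituted carbon at substituted nitrogen path, 2.26 Å, is longer than N7-C4, 2.07 Å.

Then the substituted carbon at terminal nitrogen path. There, N2-C4 at the transition state of the substituted carbon at terminal nitrogen path, 2.18 Å, is longer than N7-C8, 2.14 Å.

Where along the reaction coordinate do these saddle points lie? A convention is needed: by bond order is meant the Wiberg bond order in the IAO basis, by charge the IAO charge, at B3LYP-D3(BJ)/def2-SVP. With that settled, the transition state is early in both paths.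

Next the charges, one path at a time. On the alkene carbons the calculation finds a charge of 0.09 e on C8 at the transition state of the substituted carbon at substituted nitrogen path and a charge of -0.29 e on C4. The other orientation shows a charge of 0.04 e on C8 at the transition state of the substituted carbon at terminal nitrogen path and a charge of -0.25 e on C4. And the aryl-bearing nitrogen, set side by side? For that atom, the charge on N2 at the transition state of the substituted carbon at terminal nitrogen path, -0.18 e, is more positive than that at the transition state of the substituted carbon at substituted nitrogen path, -0.21 e.

Now I need energies, and a convention for them: unless something else is named, an energy here is an electronic energy at ωB97M-V/def2-TZVP on geometries from B3LYP-D3(BJ)/def2-SVP in the gas phase, and a barrier is counted from the separated molecules.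

I ask about the products before the barriers. Computed for the two ring products, the reaction energy in electronic energy between the separate, relaxed molecules of the two sides at ωB97M-V/def2-TZVP//B3LYP-D3(BJ)/def2-SVP in the gas phase on the substituted carbon at substituted nitrogen path, -28.3 kcal/mol, is higher than that on the substituted carbon at terminal nitrogen path, -31.9 kcal/mol.

Now the barriers from the separated azide and alkene. In the calculation, going from the substituted carbon at substituted nitrogen path to the substituted carbon at terminal nitrogen path raises the barrier in electronic energy above the separated molecules at ωB97M-V/def2-TZVP//B3LYP-D3(BJ)/def2-SVP in the gas phase by 1.4 kcal/mol, from 19.8 kcal/mol to 21.2 kcal/mol.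

That leaves the verdict: the substituted carbon at substituted nitrogen path is favoured over the substituted carbon at terminal nitrogen path, of the paths computed.

One more check. What does the gap look like at the level of the geometries themselves? There, the barrier in electronic energy above the separated molecules at B3LYP-D3(BJ)/def2-SVP in the gas phase on the substituted carbon at substituted nitrogen path, 13.2 kcal/mol, is lower than that on the substituted carbon at terminal nitrogen path, 14.9 kcal/mol.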